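A: Start from the structure as drawn, `C=N/[N:1]=[CH:5]\[C-:8]=[NH2+:3]`. C5 carries H5 and sits between N1 and C8. N1 is bonded on its other side to a nitrogen that bears a terminal methylene group. C8 has a formal negative charge and is joined to N3, an amino nitrogen drawn with a positive charge.

B: And the product?

A: `C=N[NH:1][C:5]#[C:8][NH2:3]`. The former H5 now sits on N1. So C5-H5 breaks and N1-H5 forms, a shift of hydrogen between two neighbouring atoms.

B: Then the skeleton has to be redrawn as well.

A: Yes. N1-C5 drops to a single bond. C8-N3 drops to a single bond too, and the formal charges on C8 and N3 are gone. C8-C5 is drawn single in the reactant and triple in the product.

B: What does the saddle point look like?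

A: N1, H5 and C5 form a ring of three atoms there. The change at C8-N3 lies outside that ring.

B: At which level were the geometries found?

A: At B3LYP-D3(BJ)/def2-SVP, for the saddle point and the minima on both sides. The other levels are single points on those structures.

B: Two questions, then. How high is the barrier for this hydrogen shift, and how much does the number depend on the level that is named with it?

A: The convention comes before any number: unless something else is named, an energy here is an electronic energy at B3LYP-D3(BJ)/def2-SVP in the gas phase, and a barrier is counted from the minimum at the reactant end of the path.

B: Go on with the barriers, level by level.

A: In the calculation, keeping the structures of the saddle point and of the minima on both sides as B3LYP-D3(BJ)/def2-SVP gave them, the barrier in electronic energy above the minimum at the reactant end of the path in the gas phase is 57.0 kcal/mol at B3LYP-D3(BJ)/def2-SVP, 59.6 kcal/mol at M06-2X/def2-TZVP and 61.6 kcal/mol at ωB97M-V/def2-TZVP.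

B: Now the differences against the level of the geometry, in the same order.

A: For the first of the two single-point levels, in electronic energy in the gas phase, the change from B3LYP-D3(BJ)/def2-SVP to M06-2X/def2-TZVP//B3LYP-D3(BJ)/def2-SVP raises the barrier, counted from the minimum at the reactant end of the path, by 2.6 kcal/mol.

B: And for the other one?

A: For that level, in electronic energy in the gas phase, the change from B3LYP-D3(BJ)/def2-SVP to ωB97M-V/def2-TZVP//B3LYP-D3(BJ)/def2-SVP raises the barrier, counted from the minimum at the reactant end of the path, by 4.6 kcal/mol.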